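I look at the drawn structures before anything else. The hydrogen member is `C/[N:7]=[CH:2]/[N:3]=[C:5](C)C`, and it closes to `C[N:7]1[C:5](C)(C)[N:3]=[CH:2]1`. The methyl member is `C/[N:7]=[C:2](\C)[N:3]=[C:5](C)C`, and it closes to `C[N:7]1[C:5](C)(C)[N:3]=[C:2]1C`. In both, N7 carries one methyl group and C5 carries two. The group that varies sits on C2. What is C2 to the reacting atoms? It is bonded to N7 and to N3, between the two nitrogens. C2 itself takes no new partner. The one new bond is C5-N7, which forms and gives a ring of four atoms in the product. C5-N3 drops to a single bond. C2-N3 rises to a double bond. C2-N7 drops to a single bond. I commit to this reading: the change sits next to N7, one atom off the new bond.

Now what one would expect from the structures alone. The forecaster reasoned that the methyl group on C2 and the methyl group on N7 point at each other in the reactant, and that this arrangement should push the reactant of the methyl member up in energy. It reasoned that N7 would pyramidalise at the saddle point and that its methyl group would swing aside. The forecaster expected the methyl member to have less to overcome for that reason. It thought that the methyl group on C2 would also feed electron density toward N7, and that this should help the attack on C5. The forecaster judged that the extra methyl group on the product ring should matter little. It expected the methyl member to have the lower barrier, by a moderate gap.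

I need energies now, and a convention for them: unless something else is named, an energy here is an electronic energy at B3LYP-D3/TZVP in the gas phase, and a barrier is counted from the reactant as the data set optimised it on its own. The energies are the RGD1 data set's own, at B3LYP-D3/TZVP; the set assigned each saddle point to its reaction with a trained classifier and reports no path followed from any of them at a DFT level; bond orders and charges are ours, at B3LYP-D3(BJ)/def2-SVP on the data set's geometries. On which member: the blind forecast that the methyl member would have the lower barrier holds: the barrier in electronic energy at B3LYP-D3/TZVP in the gas phase (above the reactant as the data set optimised it on its own) for the hydrogen member, 34.8 kcal/mol, is higher than that for the methyl member, 31.7 kcal/mol. I put the two barriers side by side, and the barrier in electronic energy at B3LYP-D3/TZVP in the gas phase (above the reactant as the data set optimised it on its own) of the methyl member lies 3.1 kcal/mol below that of the hydrogen member. As for the size of that gap, the blind forecast of 2.0 kcal/mol for the gap by which the methyl member would lie below the other, both barriers taken in electronic energy at B3LYP-D3/TZVP in the gas phase (above the reactant as the data set optimised it on its own), came out 1.1 kcal/mol too small, which counts as a hit.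

Next I look at each saddle point. A word on the measure: the bond orders are of Wiberg's kind, in the IAO basis, at B3LYP-D3(BJ)/def2-SVP on the data set's geometries. The bond I ask about is C5-N7, the new one. The share of its change in bond order that C5-N7 has made at the transition state of the hydrogen member, 41%, and that at the transition state of the methyl member, 40%, are about the same. Where does each saddle point stand between its two sides? In the calculation the transition state is central in both members. What remains is the product side of each member. The reaction energy in electronic energy at B3LYP-D3/TZVP in the gas phase (between the molecules of the two sides, each as the data set optimised it on its own) for the hydrogen member, 15.4 kcal/mol, is higher than that for the methyl member, 9.6 kcal/mol.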